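What sits on the reacting atoms? A careful reader starts with the drawing and trusts nothing else yet: `FC(F)[C:7]#[N+:6][S-:9].CO/[CH:1]=[CH:3]/C=O>>CO[C@H:1]1[C:7](C(F)F)=[N:6][S:9][C@@H:3]1C=O`. Partner A is `FC(F)[C:7]#[N+:6][S-:9]`, which bears N6, C7 and S9, and partner B is `CO/[CH:1]=[CH:3]/C=O`, which bears C1 and C3. C1 carries a methoxy group, C3 carries a formyl group, and C7 carries a difluoromethyl group. N6 lies between C7 and S9, with a formal positive charge on N6 and a formal negative charge on S9.

What has to change? C7-C1 forms and S9-C3 forms. C7-N6 drops to a double bond, and C1-C3 drops to a single bond. The product as drawn holds a five-membered ring.

As drawn, from left to right, this step is a 1,3-dipolar cycloaddition of a nitrile sulfide to an alkene.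

What may be expected from these groups alone? The forecaster reasoned that the methoxy group would feed electron density into the double bond and make C1 the nucleophilic carbon, which is a mistake, since that donation makes the far carbon, C3, the nucleophilic one. It expected the formyl group to leave C3 electron-poor, again mistakenly, since that group leaves C1 electron-poor. The difluoromethyl group should sharpen the electrophilic character of C7. On that mistaken view of the alkene, the natural pairing should be C1 reaching toward C7, and this contact should run ahead of the other. The forecaster expected the large and diffuse S9 to reach C3 at a longer distance. Sulfur bonds should be long to begin with, and even a partly formed S9-C3 should sit far out. The forecaster expected S9-C3 to have built less of its final bond order than C7-C1. It also expected the free-energy barrier to exceed the electronic one, since two partners would lose entropy in reaching one ordered geometry.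

What does the saddle point look like? The calculation finds a single imaginary frequency of 381i cm-1, and the structure has 2.08 Å for C7-C1 and 2.82 Å for S9-C3 at the transition state. The forecast of 2.15 Å for C7-C1 was 0.07 Å too long, which counts as a hit. The forecast of 2.60 Å for S9-C3 was 0.22 Å too short. The yardstick for those distances lies at the other end, where the path finishes with C7-C1 measuring 1.53 Å at the product end of the path and S9-C3 measuring 1.87 Å.

How much bond stands at the saddle point? The charges are IAO charges and the bond orders are of Wiberg's kind, in the IAO basis, at B3LYP-D3(BJ)/def2-SVP. The optimised structure has a bond order of 0.36 for C7-C1 at the transition state and a bond order of 0.21 for S9-C3. C7-C1 stands at 37% of its change in bond order, and S9-C3 stands at 22% of its change in bond order. On the progress of the two contacts, the blind forecast that C7-C1 would be further along than S9-C3 at the transition state holds: C7-C1 is further along than S9-C3 at the transition state. The two forming bonds have made 30% of their change in bond order on average at the transition state, and this is an early transition state. The path has a single stage, with a synchronicity of 0.75 at the transition state.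

And the two bonds that lose order? The computed values are a bond order of 2.11 for C7-N6 at the transition state and a bond order of 1.42 for C1-C3.

Which partner gives electrons? Partner A has given up 0.04 e of charge at the transition state, and partner B has taken up 0.04 e of charge at the transition state.

Now the energies: what follows is free energy (low modes after Grimme, 1 atm) at ωB97M-V/def2-TZVP on geometries from B3LYP-D3(BJ)/def2-SVP in the gas phase wherever nothing else is named, with each barrier counted from the complex of the two partners. What does it cost to bend each partner into shape? The electronic distortion energy of partner B at B3LYP-D3(BJ)/def2-SVP in the gas phase, 7.8 kcal/mol, is smaller than that of partner A, 16.3 kcal/mol. The 16.3 kcal/mol of electronic energy to distort partner A, the 7.8 kcal/mol of electronic energy to distort partner B and the electronic interaction energy of -20.2 kcal/mol between them add up to the barrier of 3.9 kcal/mol in electronic energy above the separated molecules at B3LYP-D3(BJ)/def2-SVP in the gas phase.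

How high is the climb from the complex? The calculation gives a 15.5 kcal/mol barrier in free energy (low modes after Grimme, 1 atm) above the complex of the two partners at ωB97M-V/def2-TZVP//B3LYP-D3(BJ)/def2-SVP in the gas phase. The blind forecast of 17.0 kcal/mol for the barrier in free energy (low modes after Grimme, 1 atm) above the complex of the two partners at ωB97M-V/def2-TZVP//B3LYP-D3(BJ)/def2-SVP in the gas phase was 1.5 kcal/mol too high, which counts as a hit.

Where does the step end? It closes with a -37.4 kcal/mol reaction energy in free energy (low modes after Grimme, 1 atm) between the minima at the two ends of the path at ωB97M-V/def2-TZVP//B3LYP-D3(BJ)/def2-SVP in the gas phase.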